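`C[C@:5]1(c2ccc(Br)cc2)[CH:1]=[CH:2][O:7]1`

O7-C5 breaks, O7-C2 rises to a double bond, C1-C5 rises to a double bond, and C2-C1 drops to a single bond; no bond forms between atoms that are unbonded in the reactant. The whole change, with its labels, is `C[C@:5]1(c2ccc(Br)cc2)[CH:1]=[CH:2][O:7]1>>C/[C:5](c1ccc(Br)cc1)=[CH:1]/[CH:2]=[O:7]`. The reactant `C[C@]1(c2ccc(Br)cc2)C=CO1` is a four-membered ring of three carbons and one oxygen, with one double bond inside the ring. Its labelled form is `C[C@:5]1(c2ccc(Br)cc2)[CH:1]=[CH:2][O:7]1`. Going round the ring, the saturated carbon C5 is bonded to O7 and C1, C1 is doubly bonded to C2, and C2 is bonded to O7, which closes the ring. C1 and C2 each carry one hydrogen and no other group, and O7 carries nothing outside the ring. C5 carries no hydrogen. Its two substituents outside the ring are a methyl group and a para-bromophenyl group, and the four different neighbours make C5 a stereocentre, drawn with one defined configuration. The bromine stands on the aryl ring opposite the point of attachment to C5.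

The product `C/[C:5](=[CH:1]/[CH:2]=[O:7])c1ccc(Br)cc1` is an open chain with the four atoms in the order C5, C1, C2, O7, and its labelled form is `C/[C:5](c1ccc(Br)cc1)=[CH:1]/[CH:2]=[O:7]`. O7 is now the oxygen of an aldehyde group whose carbon is C2, and C2 keeps its hydrogen. C1 keeps its hydrogen too and links the aldehyde carbon to C5. C5 is now a trigonal alkene carbon and no longer a stereocentre, and it still holds the methyl group and the para-bromophenyl group. No bond within either group changes. In the drawn product, the aldehyde group on C1 stands on the same side of the alkene as the para-bromophenyl group and on the opposite side from the methyl group.

A card of this reaction's class is counted over 30 reactions that we have computed ourselves, each with a path that joins its two ends; each is, as drawn, a four-electron ring opening of a 2H-oxete; all of them are computed here along the path that forms the new stereogenic double bond in the (Z) form, and have an aryl or hetaryl group as their varied group. Energies are electronic energies at ωB97M-V/def2-TZVP//B3LYP-D3(BJ)/def2-SVP in the gas phase; a barrier counts from the minimum at the reactant end of the path. From 26.4 kcal/mol to 31.3 kcal/mol run the middle eight tenths of the card's barriers; the median of all is 29.4 kcal/mol. The card's test on itself: each member is left out in turn and given the median of the others; the mean absolute error is 1.8 kcal/mol, and 53% of the estimates lie within two kcal/mol. Left out in its turn, this reaction is given 29.5 kcal/mol. The calculation gives a barrier of 26.2 kcal/mol. Against the card's middle eight tenths this barrier lies under the span's lower end. At 3.3 kcal/mol too high, the estimate's miss is larger than the card's mean error of 1.8 kcal/mol. At the saddle point, for O7-C5 eight of ten of the card's reactions have 2.04 Å to 2.08 Å, the card estimates 2.06 Å, and the calculation gives 2.08 Å. Judged by how far the bond changes have come, the transition state is central.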